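Across this step every bond stays in place: the ring stays whole, the acyl chain keeps its attachment, and both ends carry the same connections. The molecule is `[N:7]1([C:4](=[O:3])[N:1]([CH2:5]C)[CH3:6])C(=O)N(C[CH2:2]1)C(=O)CCc1ccc(F)cc1`. No bond forms or breaks: this is a rotation about the bond from carbon to nitrogen in a urea. The central carbon C4 holds the carbonyl oxygen O3 and joins two nitrogens, N1 and N7. N1 is the open end of the urea and carries an ethyl group, attached through C5, and a methyl group, C6. N7 belongs to a five-membered ring that also contains C2, a second methylene, a ring carbonyl and a second nitrogen. That second nitrogen bears an acyl chain, which runs through two methylene groups to a para-fluorophenyl ring. Structures and energies come from a neural network potential, OrbMol v2. The turning part is the ethyl and methyl pair on N1, swinging about C4-N1 while O3 and N7 sit on C4.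

An exam answer must settle several points that the drawing leaves open. Which group on N1 lies beside O3 at each end of the turn? Which way do the ethyl and methyl groups lean at the top? Does C4-N1 stretch there, and does N1 fold out of its plane? Does C4-O3 respond? Does the ring on N7 stay still? How tall is the barrier, and how do the two ends compare?

C5 and C6 trade places: C5 is on the side of O3 in the starting form, C6 in the final form. The torsion angle O3-C4-N1-C5 reads 63° at the top of the barrier, against about 10° in the starting form and about 160° in the final form. At the top of the barrier the dihedral angle O3-C4-N1-C6 comes to -70°; it is about -165° in the starting form and about -10° in the final form. At the top of the barrier both groups on N1 lean toward O3, one on each face of the carbonyl plane. C4-N1 is 1.34 Å in the starting form, 1.41 Å at the top of the barrier and 1.35 Å in the final form. The sum of the three bond angles at N1 is 360° in the starting form, about 340° at the top of the barrier and 359° in the final form. C4-O3 runs from 1.22 Å in the starting form to 1.21 Å at the top of the barrier and to 1.22 Å in the final form. The group joined through C4-N7 turns as well. The tilt about C4-N7, counted from flat, goes from about 20° in the starting form to about 10° at the top of the barrier and to about 20° in the final form. The potential approximates ωB97M-V/def2-TZVPD. With the geometry settled, the energies remain. Gas-phase electronic energy is meant, measured from the starting form. The turn passes over a saddle point 15.8 kcal/mol above the start. One initial conformer underlies the barrier. End minus start comes to 0.9 kcal/mol, and the two count as level. Just one of the two ways over the top was calculated.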